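`CS/[CH:3]=[CH:1]/[O:7][CH2:2][CH:4]=[CH2:8]`

I trace the ring where the bonds change. C3, C1, O7, C2, C4, C8: six atoms, and closing it takes one link that the reactant lacks. The reactant is `CS/[CH:3]=[CH:1]/[O:7][CH2:2][CH:4]=[CH2:8]`. The methylthio group stands on C3. C3 is doubly bonded to C1, C1 carries O7, O7 carries the methylene C2, and C2 leads on to C4 and the terminal C8.

Now I move the bonds. C3-C8 forms. O7-C2 breaks. C1-O7 rises to a double bond, and that gives an aldehyde. C2-C4 rises to a double bond. C3-C1 drops to a single bond. C4-C8 drops to a single bond. The product is `CS[C@@H:3]([CH2:8][CH:4]=[CH2:2])[CH:1]=[O:7]`, with C3 now a stereocentre that holds sulfur, the allyl chain and the formyl group. In the optimised saddle point the six reacting atoms form a boat.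

One saddle point, then. How high is it? And which number do I mean when I say "the barrier"? I fix a convention before I quote anything: unless something else is named, an energy here is an electronic energy at ωB97M-V/def2-TZVP on geometries from B3LYP-D3(BJ)/def2-SVP in the gas phase, and a barrier is counted from the reactant at its lowest located minimum.

With that settled, the calculation gives a barrier in electronic energy above the reactant at its lowest located minimum at ωB97M-V/def2-TZVP//B3LYP-D3(BJ)/def2-SVP in the gas phase that comes to 37.9 kcal/mol.

From where do I count? There is a second starting point here. Following the path back from the saddle point, I land in a minimum of its own, and from there I get a barrier in electronic energy above the minimum at the reactant end of the path at ωB97M-V/def2-TZVP//B3LYP-D3(BJ)/def2-SVP in the gas phase that comes to 35.8 kcal/mol. I go back to my stated zero and keep it.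

Now I change what is counted, one correction at a time. Zero-point energy is the vibrational energy that a molecule keeps even in its ground vibrational state. The corrected value is a barrier in electronic energy with zero-point energy above the reactant at its lowest located minimum at ωB97M-V/def2-TZVP//B3LYP-D3(BJ)/def2-SVP in the gas phase that comes to 36.2 kcal/mol.

The thermal correction comes next. That leaves a barrier in enthalpy above the reactant at its lowest located minimum at ωB97M-V/def2-TZVP//B3LYP-D3(BJ)/def2-SVP in the gas phase that comes to 35.9 kcal/mol.

I take the next step on the ladder. What does it do to the count? The result is a barrier in free energy (harmonic, 1 atm) above the reactant at its lowest located minimum at ωB97M-V/def2-TZVP//B3LYP-D3(BJ)/def2-SVP in the gas phase that comes to 37.1 kcal/mol.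

How are the low modes handled? With the other treatment I obtain a barrier in free energy (low modes after Grimme, 1 atm) above the reactant at its lowest located minimum at ωB97M-V/def2-TZVP//B3LYP-D3(BJ)/def2-SVP in the gas phase that comes to 36.9 kcal/mol.

One thing is left, the standard state. This is one molecule going to one molecule. With the harmonic treatment again, the computed value is a barrier in free energy (harmonic, 1 M) above the reactant at its lowest located minimum at ωB97M-V/def2-TZVP//B3LYP-D3(BJ)/def2-SVP in the gas phase that comes to 37.1 kcal/mol.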